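In the nitrone `C=CC[N+:6](=[CH2:9])[O-:2]`, N6 carries an allyl group, a double bond to the methylene carbon C9 and a single bond to O2; as drawn, N6 bears the formal positive charge and O2 the formal negative charge. The allyl group is joined to N6 through its saturated carbon, and its own double bond lies outside the reacting atoms. C9 bears only hydrogens. In the second reactant, `[CH2:7]=[CH:8]CC#N`, a double bond joins the methylene carbon C7 to C8, and C8 carries a cyanomethyl group, so one methylene carbon separates the cyano group from C8. C7 also bears only hydrogens, which leaves C8 as the one substituted carbon among the three that react. The reaction as drawn is `C=CC[N+:6](=[CH2:9])[O-:2].N#CC[CH:8]=[CH2:7]>>C=CC[N:6]1[CH2:9][CH2:7][C@H:8](CC#N)[O:2]1`. Reading across the arrow, two bonds form: C9-C7 joins the two methylene ends, and O2-C8 joins the oxygen to the substituted alkene carbon. C9-N6 drops to a single bond, and C7-C8 drops to a single bond. The formal charges on N6 and O2 are gone on the product side. The product, `C=CC[N:6]1[CH2:9][CH2:7][C@H:8](CC#N)[O:2]1`, is an isoxazolidine: a ring of five atoms that runs N6, C9, C7, C8, O2 and back to N6. The cyanomethyl group stays on C8, which now stands next to O2 and is a stereocentre as drawn, and the allyl group stays on N6. The cyano group and the allyl double bond appear unchanged on the product side. Both new bonds belong to the same step, with one saddle point between the complex of the two partners and the product. The transition state is endo, and at that saddle point the reacting atoms form a ring of five atoms. Each number in a solvent rests on single points at the gas-phase geometries, in electronic energy at B3LYP-D3(BJ)/def2-SVP, and is set against the gas phase; the barrier is counted from the complex of the two partners; up to 0.5 kcal/mol counts as about the same. The calculation finds a barrier of 14.9 kcal/mol in the gas phase. The conductor-like model raises the barrier by 0.4 kcal/mol in acetonitrile and raises it by 0.2 kcal/mol in toluene: both count as about the same as in the gas phase. SMD lowers the barrier by 0.1 kcal/mol in acetonitrile and leaves it unchanged to the tenth of a kcal/mol in toluene: both count as about the same as in the gas phase. The conductor-like model and SMD lie within 0.5 kcal/mol of each other in the barrier, for each solvent. By charge is meant the IAO charge. The labelled atoms are N6 and O2 of the nitrone, its methylene carbon C9, and C7 and C8 of the carbon-carbon double bond of the second reactant: C9-C7 and O2-C8 form, C9-N6 drops to a single bond, and C7-C8 drops to a single bond. At the transition state the labelled atoms bear 0.27 e less charge, signs aside, than at the reactant end of the path. In every 100 steps computed alike whose labelled atoms bear over 0.10 e less charge, signs aside, at the transition state, acetonitrile in the conductor-like model lowers the barrier in 31, raises it in 33 and leaves it about the same in 36: this step belongs to the 36 with about the same barrier; in SMD acetonitrile leaves this step's barrier about the same.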